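Which bonds are made and broken in `CO[CH2:3][C:6][Cl:5]>>CO/[CH:3]=[CH:6]/[Cl:5]`, and what is drawn at the reacting atoms? As drawn, from left to right, this step is a 1,2-shift of hydrogen in a singlet carbene. The new bond is H3-C6 and the bond that is gone is H3-C3: H3 passes from C3 to the neighbouring carbon C6. The reactant is a carbene bearing chlorine: C6 has just two bonded neighbours, Cl5 and C3, and carries no hydrogen. C3 is a methylene carbon, bearing H3, a second hydrogen and the oxygen of a methoxy group. The product is an alkene: C3 now carries the methoxy oxygen and one hydrogen, while C6 carries Cl5 and the former H3. C3-C6 rises to a double bond, and the methoxy group and Cl5 are drawn on opposite sides of it. The two levels differ in how the energy is computed, not in the structures: the geometries are those of B3LYP-D3(BJ)/def2-SVP; electronic energies in the gas phase are used throughout; each reaction energy is taken between the reactant and the product, each at its lowest located minimum. At M06-2X/def2-TZVP this step's reaction energy is -63.3 kcal/mol; at ωB97M-V/def2-TZVP it is -60.7 kcal/mol: a shift of +2.6 kcal/mol. Over 117 counted steps of this class, the median shift is +2.5 kcal/mol, with eight of ten between +1.8 kcal/mol and +3.1 kcal/mol; among those counted, this step lies inside that span. As to a further step of the class, add 2.5 kcal/mol to the value at M06-2X/def2-TZVP, and the result estimates that step's reaction energy at ωB97M-V/def2-TZVP, allowing 0.7 kcal/mol (how far that span reaches from its median); such a margin covers the move from one level to the other and says nothing of the error left at the second. For this step the rule yields -63.3 kcal/mol plus 2.5 kcal/mol, that is -60.8 kcal/mol, against -60.7 kcal/mol at ωB97M-V/def2-TZVP; the difference, 0.1 kcal/mol, is inside the margin.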